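`C[C:4]([OH:6])([C:2](=O)O)[C:8](CO)=[O:3]`

Let us put the reactant on the board, `C[C:4](O)([C:2](=O)O)[C:8](CO)=[O:3]`, and read what sits where. C4 is a carbon with four different neighbours: a methyl group, a hydroxyl group, the carboxyl carbon C2 and the ketone carbon C8. C8 carries the oxygen O3 and a hydroxymethyl group. The hydroxyl group on C4 is O6 with its hydrogen H6.

We have two channels from this one structure, and both give a single molecule. In both, C4-C2 breaks. What differs is the atom that receives C2.

In channel 1, `C[C:4](O)([C:2](=O)O)[C:8](CO)=[O:3]>>C/[C:4](O)=[C:8](/CO)[O:3][C:2](=O)O`, the bond C2-O3 forms. In the product, C4-C8 rises to a double bond, and C8-O3 drops to a single bond. The reacting atoms C2, C4, C8 and O3 make a ring of four.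

In channel 2, `C[C:4]([OH:6])([C:2](=O)O)[C:8](CO)=[O:3]>>C[C:4](=[O:6])[C:8](CO)([OH:3])[C:2](=O)O`, the bond C2-C8 forms. Beside it, O6-H6 breaks and O3-H6 forms. C4-O6 rises to a double bond, and C8-O3 drops to a single bond. In the product the ketone and the alcohol have swapped carbons. Here six reacting atoms make the ring.

What would one say from the drawings alone? The forecaster reasoned that in channel 1 a weakly nucleophilic carbonyl oxygen would have to attack a carboxyl carbon, with a poor migrating group and nothing nearby to help. It expected a shift of this kind, without any charged intermediate, to be very costly. For channel 2 the forecaster argued that the migrating carbon would meet a truly electrophilic carbonyl carbon, and that the proton transfer between the two oxygens would keep everything neutral. The forecaster expected that channel 2 would have the lower barrier.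

Now the saddle points, one picture each. For what we mean by progress, bond orders are Wiberg bond orders in the IAO basis, at B3LYP-D3(BJ)/def2-SVP on the data set's geometries. The four-membered ring shows C2-O3 at 1.63 Å and C4-C2 at 2.07 Å at the transition state of channel 1. On the change in these two bonds, the two forming and breaking bonds have made 59% of their change in bond order on average. The six-membered ring shows C2-C8 at 1.93 Å and O3-H6 at 1.64 Å and C4-C2 at 2.20 Å and O6-H6 at 1.04 Å at the transition state of channel 2, and there the four forming and breaking bonds have made 40% of their change in bond order on average.

Within channel 2 we can ask how the carbon shift stands beside the proton shift. C4-C2 is further along than C2-C8 at the transition state of channel 2, and C2-C8 is further along than O6-H6 at the transition state of channel 2. For the two bonds to H6, at the transition state of channel 2, O6-H6 and O3-H6 are about equally far along. Setting the two saddle points side by side, the synchronicity at the transition state of channel 1, 0.95, is larger than that at the transition state of channel 2, 0.68. On their position, the transition state is central in both channels.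

Next the energies, and a word on convention: energies are given in electronic energy at B3LYP-D3/TZVP in the gas phase, unless something else is named, and a barrier is counted from the reactant as the data set optimised it on its own. The energies are the RGD1 data set's own, at B3LYP-D3/TZVP; the set assigned each saddle point to its reaction with a trained classifier and reports no path followed from any of them at a DFT level; bond orders and charges are ours, at B3LYP-D3(BJ)/def2-SVP on the data set's geometries. For the two product sides the calculation gives that the reaction energy in electronic energy at B3LYP-D3/TZVP in the gas phase (between the molecules of the two sides, each as the data set optimised it on its own) on channel 2, -3.3 kcal/mol, is lower than that on channel 1, 8.8 kcal/mol.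

How high are the barriers? On the two barriers: the blind forecast that channel 2 would have the lower barrier holds: the barrier in electronic energy at B3LYP-D3/TZVP in the gas phase (above the reactant as the data set optimised it on its own) on channel 1, 69.5 kcal/mol, is higher than that on channel 2, 40.9 kcal/mol. The calculation gives that the barrier in electronic energy at B3LYP-D3/TZVP in the gas phase (above the reactant as the data set optimised it on its own) of channel 2 lies 28.6 kcal/mol below that of channel 1. On the size of that gap: the blind forecast of 12.0 kcal/mol for the gap by which channel 2 would lie below the other, both barriers taken in electronic energy at B3LYP-D3/TZVP in the gas phase (above the reactant as the data set optimised it on its own), came out 16.6 kcal/mol too small. As the verdict of the calculation, channel 2 is favoured over channel 1, of the channels that the data set holds from this reactant.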